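`C[B:4](C)[C@H:1]1[CH:7]=[CH:5][CH:2]=[C:9]1Br>>C[B:4](C)[C@@H:7]1[CH:1]=[C:9](Br)[CH:2]=[CH:5]1`

`C[B:4](C)[C@H:1]1[CH:7]=[CH:5][CH:2]=[C:9]1c1ccncc1>>C[B:4](C)[C@@H:7]1[CH:1]=[C:9](c2ccncc2)[CH:2]=[CH:5]1`

The pair shown is made of two reactions of a single class: from left to right as drawn, a [1,5]-sigmatropic shift of a boryl group around a cyclopentadiene ring each time.

One group separates the two structures: the substituent on C9, which is a bromine atom in the bromo member and, in the 4-pyridyl member, a pyridine ring joined through the ring carbon opposite its nitrogen. The bond changes are the same in the bromo member and the 4-pyridyl member, and they are told once. On the left-hand side stands a cyclopentadiene with a dimethylboryl group at C1, the ring carbon outside the two ring double bonds, which are C7-C5 and C2-C9. On the right-hand side stands an isomer of that molecule, with the boryl group at C7. The new bond is B4-C7, and B4-C1 is lost. Within the ring, C1-C9 rises to a double bond and C5-C2 rises to a double bond, whereas C7-C5 drops to a single bond and C2-C9 drops to a single bond. The changed group stands on C9 on each side, and C9 is an end of both C1-C9 and C2-C9. On the left-hand side, C9 is next to the boron-bearing C1. On the right-hand side, C1 stands between C9 and the boron-bearing C7, which places the group one atom removed from that carbon.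

Two reaction energies within 1.0 kcal/mol of each other are too close to call; otherwise the more negative one is named as the lower; the four reaction energies are electronic energies, computed for the gas phase; either member's reaction energy is a difference between the reactant and the product, each at its lowest located minimum: right-hand side less left-hand side; the same structures, those optimised at B3LYP-D3(BJ)/def2-SVP, are used at both levels.

At M06-2X/def2-TZVP, 1.0 kcal/mol is computed as the reaction energy of the bromo member, 2.1 kcal/mol as that of the 4-pyridyl member: a difference of 1.1 kcal/mol, and the bromo member lies lower.

The bromo member's reaction energy at ωB97M-V/def2-TZVP amounts to 1.0 kcal/mol, the 4-pyridyl member's to 1.8 kcal/mol; neither is named as the lower, since 0.8 kcal/mol is too close to call.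

Run the 4-pyridyl member's reaction forwards and the bromo member's backwards, on paper: the energy of that exchange is the 4-pyridyl member's reaction energy less the bromo member's.

The bromo member's reaction energy shifts by 0.0 kcal/mol between M06-2X/def2-TZVP and ωB97M-V/def2-TZVP; the 4-pyridyl member's shifts by -0.3 kcal/mol; the difference was +1.1 kcal/mol and becomes +0.8 kcal/mol: a change of 0.3 kcal/mol.

For this class the count runs over 71 pairs, which draw on 53 reactions: one reaction energy shifts by 0.1 kcal/mol and a pair's difference by 0.2 kcal/mol (median sizes); in eight pairs out of ten the difference changes by 0.3 kcal/mol at most; 40 pairs can be ranked at M06-2X/def2-TZVP, and at ωB97M-V/def2-TZVP the ranking is unchanged in 31, reversed in none and lost, as too close, in 9; that count includes this pair.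

For one more pair from the class, take the difference as it stands at M06-2X/def2-TZVP and use that value at ωB97M-V/def2-TZVP: eight pairs out of ten stay within 0.3 kcal/mol; the ranking is kept in 31 of 40 ranked pairs; in this class one reaction energy alone shifts no more than a difference changes: 0.1 kcal/mol against 0.2 kcal/mol in the median; the counts compare one setting with the other and give no verdict on either level.

For this pair the rule is off by 0.3 kcal/mol, a miss within the 0.3 kcal/mol that covers eight pairs in ten; and a ranking is possible at M06-2X/def2-TZVP (the bromo member lower) but not at ωB97M-V/def2-TZVP.

How often such an estimate holds was counted on some computed cases of the class; for further cases it may hold less often.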